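Let us start with what the drawing of `OC1C[N:1]2[O:9][CH:7]2N1` shows. N1, O9 and C7 make up a three-membered ring. N1 and C7 also belong to a five-membered ring, so the two rings share the C7-N1 edge. C7 carries one hydrogen and is bonded to the second ring nitrogen, the one with its own hydrogen. Beyond that nitrogen sits the carbon with the hydroxyl group, and a methylene group links that carbon back to N1.

Now the product, `O[C@H]1C[N-:1][O:9][CH:7]=[NH+]1`. The bond C7-N1 breaks, and nothing else is cut. N1 stays attached to O9 and O9 to C7, so the two small rings merge into one six-membered ring. As drawn, N1 bears a negative formal charge, and the other nitrogen bears a positive one and is doubly bonded to C7.

What would we say from the structures alone? The forecaster reasoned that the electron pair of the breaking bond would stay on N1, and that the lone pair of the neighbouring nitrogen would push in toward C7. It reasoned that opening the small ring and this lone-pair help should ease the cleavage. Against that, the forecaster thought that separating charge with no surrounding medium would be costly. The product was therefore expected to lie above the reactant, so the transition state should look like the product. The forecaster pictured one bond stretching while C7 and the amine nitrogen flatten, and it expected no intermediate and no hidden second event.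

Now we walk along the path, and we need two conventions. For what follows, energies are given in electronic energy at B3LYP-D3(BJ)/def2-SVP in the gas phase, unless something else is named, and a barrier is counted from the minimum at the reactant end of the path. Likewise, by bond order is meant the Wiberg bond order in the IAO basis, by charge the IAO charge.

We watch one thing, the shared edge of the two rings. Near the reactant end, at 1% of the stretch of the path in which the bonds change the electronic energy at B3LYP-D3(BJ)/def2-SVP in the gas phase is 5.2 kcal/mol above the minimum at the reactant end of the path, with C7-N1 at 1.54 Å (bond order 0.88). We keep our eyes on the same edge and move to the other end of the stretch, where at 98% of that stretch the energy is 33.8 kcal/mol, with C7-N1 at 2.17 Å (bond order 0.23).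

Where does the saddle point sit relative to that stretch? In the calculation, the transition state comes at 106% of the stretch of the path in which the bonds change. As to its position, the blind forecast that the transition state would be late holds: judged by how far the bond changes have come, the transition state is late. On the course of the bond changes, the forecast that the path would run in one stage holds: along the path the bonds change in one stage.

How high is the top? The climb comes out as a barrier of 34.0 kcal/mol in electronic energy above the minimum at the reactant end of the path at B3LYP-D3(BJ)/def2-SVP in the gas phase. On the same geometries the second method gives a barrier of 38.5 kcal/mol in electronic energy above the minimum at the reactant end of the path at ωB97M-V/def2-TZVP//B3LYP-D3(BJ)/def2-SVP in the gas phase. The blind forecast of 28.0 kcal/mol for the barrier in electronic energy above the minimum at the reactant end of the path at B3LYP-D3(BJ)/def2-SVP in the gas phase was 6.0 kcal/mol too low.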